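`[H]/N=C(/N)c1cncc(n1)-c1ccc(cc1)[C@H]1CC[C@@H](CC1)[CH2:9].O=C(OC)[CH:3]=[CH2:4]`

Here is the step, with one bond to make, C9-C4, and none to break: `[H]/N=C(/N)c1cncc(n1)-c1ccc(cc1)[C@H]1CC[C@@H](CC1)[CH2:9].O=C(OC)[CH:3]=[CH2:4]>>C1[C@H](c2ccc(-c3cncc(n3)/C(N)=N\[H])cc2)CC[C@H](C1)[CH2:9][CH2:4][CH:3]C(=O)OC`. C4-C3 is drawn double on the left and single on the right, so C4-C3 becomes a single bond. What happens here is an attack of a carbon radical on an alkene that carries an acceptor group.

Now to what sits around the reacting atoms. C9 is a methylene end on a cyclohexane ring, and it carries the open valence of the substrate. Beyond that ring lie a benzene ring, a pyrazine ring and an amidine group. C4 is the terminal methylene end of the methyl acrylate, and its neighbour C3 bears the ester group. In the product C3 carries the open valence, beside the ester group.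

How far apart are C9 and C4 in the transition state? What length does C4-C3 have there, next to its lengths in the reactant and the product? How high does the barrier lie?

The double bond of the alkene shows up as C4-C3 at 1.32 Å at the reactant end of the path. The transition state has C4-C3 at 1.35 Å at the transition state, with C9-C4 at 2.35 Å in the transition structure. The single bonds as drawn on the right come out as C9-C4 at 1.54 Å at the path's product end and C4-C3 at 1.48 Å at the path's end.

Now the energy: gas-phase electronic energy is meant, measured from the complex of both partners. The geometries and energies were obtained with OrbMol v2, a neural network potential. How high is the climb to the transition state? The calculation arrives at a barrier that comes to 7.5 kcal/mol. And where does the step come out, once C9-C4 is made? The step comes out with a reaction energy of -27.0 kcal/mol from one end of the path to the other. A single conformer and arrangement of the partners was followed, and a lower one may exist. The potential was fitted to ωB97M-V/def2-TZVPD.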